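I start with the drawing. In `CCC[CH2:7][C:6](=O)[N:4]=[N+:8]=[N-:2]`, C6 carries the carbonyl oxygen, the methylene carbon C7 and the nitrogen N4. C7 bears a propyl chain. N4 leads on to N8, which has the formal plus charge, and then to N2, which has the formal minus charge. The products are `CCC[CH2:7][N:4]=[C:6]=O` and `[N:8]#[N:2]`, so C7 must move from C6 to N4. I write down the changes. C7-N4 forms. C7-C6 breaks. N4-N8 breaks. C6-N4 rises to a double bond, and N8-N2 ends as the triple bond of the departing dinitrogen.

What height should I picture for this? The forecaster reasoned that migration and nitrogen loss would run as one synchronous step with no free nitrene. It argued that a primary alkyl carbon would migrate less readily than an aryl group, since it has no pi system to offer the bridged transition state. The forecaster also thought that conjugation between carbonyl and azide would have to be given up on the way to the saddle point. For the overall energy, the forecaster reasoned that the strong triple bond of dinitrogen would replace weak nitrogen-nitrogen bonds, and that the strong carbon-nitrogen double bond of the isocyanate would add to the gain.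

Now I need a convention. What follows is electronic energy at ωB97M-V/def2-TZVP on geometries from B3LYP-D3(BJ)/def2-SVP in the gas phase wherever nothing else is named, with each barrier counted from the reactant at its lowest located minimum.

I begin with the bare saddle point, which lies at a barrier of 27.8 kcal/mol in electronic energy above the reactant at its lowest located minimum at ωB97M-V/def2-TZVP//B3LYP-D3(BJ)/def2-SVP in the gas phase. The blind forecast of 27.0 kcal/mol for the barrier in electronic energy above the reactant at its lowest located minimum at ωB97M-V/def2-TZVP//B3LYP-D3(BJ)/def2-SVP in the gas phase was 0.8 kcal/mol too low, which counts as a hit.

I go on to the next kind of energy. Zero-point energy brings me to a barrier of 24.9 kcal/mol in electronic energy with zero-point energy above the reactant at its lowest located minimum at ωB97M-V/def2-TZVP//B3LYP-D3(BJ)/def2-SVP in the gas phase. Enthalpy is next, and I note a barrier of 25.4 kcal/mol in enthalpy above the reactant at its lowest located minimum at ωB97M-V/def2-TZVP//B3LYP-D3(BJ)/def2-SVP in the gas phase.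

The free energy of activation is the free-energy difference between the saddle point and the reactant, the quantity that enters a rate expression. For it I take a barrier of 24.2 kcal/mol in free energy (harmonic, 1 atm) above the reactant at its lowest located minimum at ωB97M-V/def2-TZVP//B3LYP-D3(BJ)/def2-SVP in the gas phase. Now the low modes: I write down a barrier of 24.3 kcal/mol in free energy (low modes after Grimme, 1 atm) above the reactant at its lowest located minimum at ωB97M-V/def2-TZVP//B3LYP-D3(BJ)/def2-SVP in the gas phase. With the other standard state, the harmonic treatment stands at a barrier of 24.2 kcal/mol in free energy (harmonic, 1 M) above the reactant at its lowest located minimum at ωB97M-V/def2-TZVP//B3LYP-D3(BJ)/def2-SVP in the gas phase. The low-mode treatment there stands at a barrier of 24.3 kcal/mol in free energy (low modes after Grimme, 1 M) above the reactant at its lowest located minimum at ωB97M-V/def2-TZVP//B3LYP-D3(BJ)/def2-SVP in the gas phase.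

Where does the count start? The minimum at the reactant end of the path is a starting point of its own. From it I read a barrier of 27.5 kcal/mol in electronic energy above the minimum at the reactant end of the path at ωB97M-V/def2-TZVP//B3LYP-D3(BJ)/def2-SVP in the gas phase.

One question remains: how far apart do the two sides lie? The calculation places them at a reaction energy in electronic energy between the separate, relaxed molecules of the two sides at ωB97M-V/def2-TZVP//B3LYP-D3(BJ)/def2-SVP in the gas phase that comes to -51.8 kcal/mol. The blind forecast of -40.0 kcal/mol for the reaction energy in electronic energy between the separate, relaxed molecules of the two sides at ωB97M-V/def2-TZVP//B3LYP-D3(BJ)/def2-SVP in the gas phase was 11.8 kcal/mol too high.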